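In `COC/[CH:7]=[CH:3]/[CH:9]=[CH2:1].C[C:5]([N+](=O)[O-])=[CH2:6]>>COC[C@@H:7]1[CH:3]=[CH:9][CH2:1][CH2:6][C@:5]1(C)[N+](=O)[O-]`, the diene end C7 carries a methoxymethyl group, and the opposite end C1 is an unsubstituted methylene. On the other partner, C5 bears a methyl group and a nitro group, and C6 is a bare methylene end. As drawn, from left to right, this step is a Diels-Alder reaction. The new bonds C1-C6 and C7-C5 form, closing a six-membered ring in the product `COC[C@@H:7]1[CH:3]=[CH:9][CH2:1][CH2:6][C@:5]1(C)[N+](=O)[O-]`. C9-C3 rises to a double bond, and C1-C9, C3-C7 and C6-C5 each drop to a single bond. The transition state is endo with respect to the nitro group.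

The forecaster reasoned that the nitro compound should be a good dienophile and that the diene should be electron-rich enough. It thought that forming the quaternary centre at C5 would raise the barrier above that of a simple unsubstituted case. The forecaster expected a strongly exothermic step, with two pi bonds becoming two sigma bonds and a ring forming. It reasoned that the quaternary centre and the lost conjugation of the nitro group with the alkene would trim this slightly.

For the energies, here the level is ωB97M-V/def2-TZVP//B3LYP-D3(BJ)/def2-SVP in the gas phase, energies are told in electronic energy and a barrier is measured from the separated molecules, save where something else is named. The calculation finds a barrier that comes to 15.0 kcal/mol in electronic energy above the separated molecules at ωB97M-V/def2-TZVP//B3LYP-D3(BJ)/def2-SVP in the gas phase. The blind forecast of 18.0 kcal/mol for the barrier in electronic energy above the separated molecules at ωB97M-V/def2-TZVP//B3LYP-D3(BJ)/def2-SVP in the gas phase came out 3.0 kcal/mol too high.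

Zero-point energy is the energy of vibration that a molecule retains in its lowest vibrational state. With this term the saddle point stands at a barrier that comes to 16.9 kcal/mol in electronic energy with zero-point energy above the separated molecules at ωB97M-V/def2-TZVP//B3LYP-D3(BJ)/def2-SVP in the gas phase. Enthalpy then yields a barrier that comes to 16.0 kcal/mol in enthalpy above the separated molecules at ωB97M-V/def2-TZVP//B3LYP-D3(BJ)/def2-SVP in the gas phase. The harmonic treatment of free energy brings a barrier that comes to 31.0 kcal/mol in free energy (harmonic, 1 atm) above the separated molecules at ωB97M-V/def2-TZVP//B3LYP-D3(BJ)/def2-SVP in the gas phase. Handling the low modes after Grimme brings a barrier that comes to 31.3 kcal/mol in free energy (low modes after Grimme, 1 atm) above the separated molecules at ωB97M-V/def2-TZVP//B3LYP-D3(BJ)/def2-SVP in the gas phase. The other standard state gives a barrier that comes to 29.1 kcal/mol in free energy (harmonic, 1 M) above the separated molecules at ωB97M-V/def2-TZVP//B3LYP-D3(BJ)/def2-SVP in the gas phase. With the low modes after Grimme, that standard state gives a barrier that comes to 29.4 kcal/mol in free energy (low modes after Grimme, 1 M) above the separated molecules at ωB97M-V/def2-TZVP//B3LYP-D3(BJ)/def2-SVP in the gas phase.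

On the same geometries, the barrier in electronic energy above the separated molecules in the gas phase, always with the saddle point and the minima on both sides as optimised at B3LYP-D3(BJ)/def2-SVP, comes to 5.9 kcal/mol at B3LYP-D3(BJ)/def2-SVP, 17.0 kcal/mol at B3LYP/6-31G(d), 13.8 kcal/mol at M06-2X/def2-TZVP, 4.8 kcal/mol at PBE0-D3(BJ)/def2-SVP and 15.0 kcal/mol at ωB97M-V/def2-TZVP. Set against the geometry's own level, in electronic energy in the gas phase, the change from B3LYP-D3(BJ)/def2-SVP to B3LYP/6-31G(d)//B3LYP-D3(BJ)/def2-SVP raises the barrier, counted from the separated molecules, by 11.1 kcal/mol. Next, in electronic energy in the gas phase, the change from B3LYP-D3(BJ)/def2-SVP to M06-2X/def2-TZVP//B3LYP-D3(BJ)/def2-SVP raises the barrier, counted from the separated molecules, by 7.9 kcal/mol. Finally, in electronic energy in the gas phase, the change from B3LYP-D3(BJ)/def2-SVP to PBE0-D3(BJ)/def2-SVP//B3LYP-D3(BJ)/def2-SVP lowers the barrier, counted from the separated molecules, by 1.1 kcal/mol.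

Solvent enters last. For acetonitrile, at B3LYP-D3(BJ)/def2-SVP, in electronic energy, a conductor-like polarizable continuum model of acetonitrile in place of the gas phase moves the barrier, counted from the separated molecules, by 0.4 kcal/mol: the two values count as about the same. With the second acetonitrile model, at B3LYP-D3(BJ)/def2-SVP, in electronic energy, the SMD (solvation model based on density) continuum model of acetonitrile in place of the gas phase moves the barrier, counted from the separated molecules, by 0.4 kcal/mol: the two values count as about the same. For toluene, at B3LYP-D3(BJ)/def2-SVP, in electronic energy, a conductor-like polarizable continuum model of toluene in place of the gas phase moves the barrier, counted from the separated molecules, by 0.1 kcal/mol: the two values count as about the same. With the second toluene model, at B3LYP-D3(BJ)/def2-SVP, in electronic energy, the SMD (solvation model based on density) continuum model of toluene in place of the gas phase moves the barrier, counted from the separated molecules, by 0.3 kcal/mol: the two values count as about the same.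

The path has a reaction energy of -35.3 kcal/mol in electronic energy between the minima at the two ends of the path at B3LYP-D3(BJ)/def2-SVP in the gas phase. The step shows a reaction energy of -38.6 kcal/mol in electronic energy between the minima at the two ends of the path at ωB97M-V/def2-TZVP//B3LYP-D3(BJ)/def2-SVP in the gas phase. The two sides show a reaction energy of -48.4 kcal/mol in electronic energy between the separate, relaxed molecules of the two sides at ωB97M-V/def2-TZVP//B3LYP-D3(BJ)/def2-SVP in the gas phase. The blind forecast of -38.0 kcal/mol for the reaction energy in electronic energy between the separate, relaxed molecules of the two sides at ωB97M-V/def2-TZVP//B3LYP-D3(BJ)/def2-SVP in the gas phase came out 10.4 kcal/mol too high.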